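`CC[c:9]1o[cH:5][cH:1][cH:4]1.c1coc(C[CH:2]=[O:6])c1`

Study notes, furan pair. The varied group sits on C9 of the ring, in `CCc1ccco1` (ethyl) and in `CC(=O)Nc1ccco1` (acetamido). The partner in both is the aldehyde `[O:6]=[CH:2]Cc1ccco1`, with C2 and O6 as its carbonyl carbon and oxygen. Written out, the ethyl member is `CC[c:9]1o[cH:5][cH:1][cH:4]1.c1coc(C[CH:2]=[O:6])c1>>CC[C@@:9]12O[C@@H:5]([CH:1]=[CH:4]1)[C@@H:2](Cc1ccco1)[O:6]2` and the acetamido member is `CC(=O)N[c:9]1o[cH:5][cH:1][cH:4]1.c1coc(C[CH:2]=[O:6])c1>>CC(=O)N[C@:9]12O[C@H:5]([CH:1]=[CH:4]1)[C@H:2](Cc1ccco1)[O:6]2`. C5-C2 forms and C9-O6 forms, C1-C4 rises to a double bond, and C2-O6 drops to a single bond. The group stands directly on an atom that takes a new bond. Both paths are endo, and at the transition state the reacting atoms form a ring of six atoms.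

What should the group do? The forecaster reasoned that C9 would turn cationic in character at the transition state. It argued that the nitrogen lone pair of the acetamido group should donate into that centre. An ethyl group, it thought, could offer only weak help. The amide hydrogen might also make a polar contact with O6. The forecaster concluded that the acetamido member would have the lower barrier, mainly through the lone pair and secondarily through that contact.

Convention for everything below: the level is ωB97M-V/def2-TZVP//B3LYP-D3(BJ)/def2-SVP in the gas phase, the energies are given in electronic energy and a barrier is counted from the separated molecules, unless something else is named. The blind forecast that the acetamido member would have the lower barrier holds: the barrier in electronic energy above the separated molecules at ωB97M-V/def2-TZVP//B3LYP-D3(BJ)/def2-SVP in the gas phase for the acetamido member, 16.7 kcal/mol, is lower than that for the ethyl member, 18.8 kcal/mol. On the size of the difference, the blind forecast of 4.0 kcal/mol for the gap by which the acetamido member would lie below the other, both barriers taken in electronic energy above the separated molecules at ωB97M-V/def2-TZVP//B3LYP-D3(BJ)/def2-SVP in the gas phase, came out 1.9 kcal/mol too large, which counts as a hit. In the calculation, the barrier in electronic energy above the separated molecules at ωB97M-V/def2-TZVP//B3LYP-D3(BJ)/def2-SVP in the gas phase of the acetamido member lies 2.1 kcal/mol below that of the ethyl member.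

On to the transition states. The bond to ask about at the start is the one on the group's own atom. C9-O6 at the transition state of the acetamido member, 2.12 Å, is longer than that bond at the transition state of the ethyl member, 2.03 Å. Next comes the other new bond, on the far side of the ring oxygen. C5-C2 at the transition state of the acetamido member, 1.75 Å, is shorter than that bond at the transition state of the ethyl member, 1.85 Å.

Now the progress of the bonds. The bond orders are of Wiberg's kind, in the IAO basis, at B3LYP-D3(BJ)/def2-SVP. How far have the two new bonds come? The mean share of their change in bond order that the two forming bonds have made at the transition state of the ethyl member, 51%, and that at the transition state of the acetamido member, 53%, are about the same. Bond by bond, at the transition state of the ethyl member, C9-O6 is less advanced than C5-C2, and C5-C2 is further along than C9-O6 at the transition state of the acetamido member. On how evenly they change, the synchronicity at the transition state of the acetamido member, 0.60, is smaller than that at the transition state of the ethyl member, 0.74. As for the place on the path, the transition state is central in both members.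

Where does the step end? The reaction energy in electronic energy between the separate, relaxed molecules of the two sides at ωB97M-V/def2-TZVP//B3LYP-D3(BJ)/def2-SVP in the gas phase for the ethyl member, -3.2 kcal/mol, is higher than that for the acetamido member, -4.3 kcal/mol. One more pair of barriers to note: the barrier in electronic energy above the separated molecules at B3LYP-D3(BJ)/def2-SVP in the gas phase for the acetamido member, 15.2 kcal/mol, is lower than that for the ethyl member, 17.7 kcal/mol.

And the distance at the group's own atom, against the barrier?

In this pair the lower barrier in electronic energy above the separated molecules at ωB97M-V/def2-TZVP//B3LYP-D3(BJ)/def2-SVP in the gas phase goes with the longer C9-O6 distance at the transition state.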